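The forecaster thought of the new ring on seeing `CC[C:8]#[N+:9][N-:2]c1ccccc1.CC(=O)[C:3]#[CH:7]>>CC[c:8]1[n:9][n:2](-c2ccccc2)[c:3](C(C)=O)[cH:7]1`.

The step drawn here, read from left to right, is a 1,3-dipolar cycloaddition of a nitrile imine to an alkyne.

Partner A is `CC[C:8]#[N+:9][N-:2]c1ccccc1`, which bears N2, C8 and N9, and partner B is `[CH:7]#[C:3]C(C)=O`, which bears C3 and C7.

Read along the chain of partner A, the atoms run C8, N9, N2, so the two ends of that chain are C8 and N2. C8 carries an ethyl group and is triply bonded to N9. N9 carries a formal plus charge, and N2 carries a formal minus charge and a phenyl ring. In partner B, C3 carries an acetyl group and is triply bonded to C7, and C7 carries a hydrogen. Each end of the chain must find one alkyne carbon: C8 goes to C7 and N2 goes to C3. Two bonds form, C8-C7 and N2-C3. The product holds a five-membered ring.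

The forecaster reasoned that closing this ring would release a great deal of energy. That gain should come after the barrier, so the transition state should lie close to the reactants and be early. The forecaster argued that the acetyl group would pull electron density from C3. It reasoned that C7 would then carry the larger coefficient in the accepting orbital. C8 was thought to be the more nucleophilic end of partner A, and it was expected to reach C7 first. N2 should come in behind it with its phenyl ring in the way. The forecaster expected C8-C7 to be the tighter of the two forming distances and N2-C3 to be clearly longer. The forecaster argued that bringing two molecules together would cost them freedom of motion. That cost should add a penalty to the free energy at standard concentration. It expected a free-energy barrier made up of that penalty on top of the electronic climb.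

Now to the calculation, beginning with the geometry of the saddle point. The optimised structure has a single imaginary frequency of 291i cm-1. The path runs in one stage. How is that motion shared out between the two new contacts? Of the stretching of the two forming bonds in the imaginary mode, C8-C7 makes up 90%, and of the stretching of the two forming bonds in the imaginary mode, N2-C3 makes up 10%.

What about the distances between the reacting atoms at that point? The saddle point has C8-C7 measuring 2.29 Å at the transition state. The forecast of 2.15 Å for C8-C7 was 0.14 Å too short, which counts as a hit. Turning to the nitrogen end of partner A, the structure has N2-C3 measuring 2.70 Å, and the forecast of 2.55 Å for N2-C3 was 0.15 Å too short, which counts as a hit. For comparison, the finished ring holds C8-C7 measuring 1.41 Å at the product end of the path and N2-C3 measuring 1.38 Å.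

Distances are one measure of how a reaction stands, and a second measure comes next: by bond order is meant the Wiberg bond order in the IAO basis, by charge the IAO charge, at B3LYP-D3(BJ)/def2-SVP. The two new contacts show C8-C7 with a bond order of 0.22 at the transition state and N2-C3 with a bond order of 0.09. Inside the partners, the drawn triple bonds show C8-N9 with a bond order of 2.13 and C7-C3 with a bond order of 2.62. How much of the road to the product does that amount to? C8-C7 has covered 16% of the way to its product bond order at the transition state, and N2-C3 has covered 7% of the way to its product bond order. The two forming bonds have made 11% of their change in bond order on average, with a synchronicity of 0.62 at the transition state for the pair. Along the path C8-C7 changes before N2-C3. The blind forecast that the transition state would be early holds: this is an early transition state.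

The two partners also talk to each other through their orbitals and their charge. Among the frontier orbitals, the gap from the HOMO of partner A to the LUMO of partner B at B3LYP-D3(BJ)/def2-SVP, 3.6 eV, is smaller than the gap from the HOMO of partner B to the LUMO of partner A at B3LYP-D3(BJ)/def2-SVP, 6.4 eV. Partner A has given up 0.13 e of charge at the transition state, and partner B has taken up 0.13 e of charge at the transition state.

That leaves the energy, which is what a chemist planning this step wants to see. Energies are given in free energy (harmonic, 1 M) at B3LYP-D3(BJ)/def2-TZVP//B3LYP-D3(BJ)/def2-SVP in the gas phase and a barrier is counted from the separated molecules, unless something else is named. Over the whole step the calculation has a -82.7 kcal/mol reaction energy in free energy (harmonic, 1 M) between the separate, relaxed molecules of the two sides at B3LYP-D3(BJ)/def2-TZVP//B3LYP-D3(BJ)/def2-SVP in the gas phase. Reaching the saddle point means bending each partner out of its relaxed shape, and the electronic distortion energy of partner B at B3LYP-D3(BJ)/def2-SVP in the gas phase, 3.4 kcal/mol, is smaller than that of partner A, 6.5 kcal/mol. Once bent, the two partners meet with an electronic interaction energy of -12.8 kcal/mol between the two distorted partners at the transition state at B3LYP-D3(BJ)/def2-SVP in the gas phase. The figure to plan around comes last: the step has a barrier of 11.0 kcal/mol in free energy (harmonic, 1 M) above the separated molecules at B3LYP-D3(BJ)/def2-TZVP//B3LYP-D3(BJ)/def2-SVP in the gas phase. The blind forecast of 21.0 kcal/mol for the barrier in free energy (harmonic, 1 M) above the separated molecules at B3LYP-D3(BJ)/def2-TZVP//B3LYP-D3(BJ)/def2-SVP in the gas phase was 10.0 kcal/mol too high.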